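`C/C(OC(C)(C)C)=[C:7]1/[CH2:2][C:4](=O)[O:8]1`

Let us start with what the drawing gives us. We have a four-membered ring of C7, C2, C4 and O8. C4 carries the carbonyl oxygen, C2 is a methylene, and C7 carries an exocyclic double bond to a carbon that bears a methyl group and a tert-butoxy group. We write the step out on the board: `C/C(OC(C)(C)C)=[C:7]1/[CH2:2][C:4](=O)[O:8]1>>CC(OC(C)(C)C)=[C:7]=[O:8].O=[C:4]=[CH2:2]`. As drawn, from left to right, this step is a [2+2] cycloreversion of a 4-alkylidene beta-lactone to two ketenes. Reading the two sides, we see that C2-C7 breaks and C4-O8 breaks. C2-C4 rises to a double bond, and O8-C7 rises to a double bond.

What could we say from the structures alone? The forecaster reasoned that opening the small ring should pay back some energy. It reasoned that making two cumulenes should cost more, and that the fragmentation should therefore be uphill in electronic energy. The forecaster argued that the tert-butoxy oxygen should ease both the substituted ketene and the saddle point leading to it, but the premise about the ketene is mistaken, since an alkoxy group makes a ketene less stable. The forecaster pictured a twisted route for the ring cleavage.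

Now we need an energy to talk about. What follows is electronic energy at ωB97M-V/def2-TZVP on geometries from B3LYP-D3(BJ)/def2-SVP in the gas phase wherever nothing else is named, with each barrier counted from the reactant at its lowest located minimum. At the saddle point we arrive at a barrier in electronic energy above the reactant at its lowest located minimum at ωB97M-V/def2-TZVP//B3LYP-D3(BJ)/def2-SVP in the gas phase that comes to 51.9 kcal/mol. The blind forecast of 44.0 kcal/mol for the barrier in electronic energy above the reactant at its lowest located minimum at ωB97M-V/def2-TZVP//B3LYP-D3(BJ)/def2-SVP in the gas phase lies 7.9 kcal/mol under the calculated value.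

Let us go through the other kinds of energy for this same saddle point. Zero-point energy is the vibrational energy that a molecule keeps even at absolute zero, with each mode in its ground state. With that term included, we have a barrier in electronic energy with zero-point energy above the reactant at its lowest located minimum at ωB97M-V/def2-TZVP//B3LYP-D3(BJ)/def2-SVP in the gas phase that comes to 49.2 kcal/mol. Next we take enthalpy, and there we find a barrier in enthalpy above the reactant at its lowest located minimum at ωB97M-V/def2-TZVP//B3LYP-D3(BJ)/def2-SVP in the gas phase that comes to 49.5 kcal/mol. Free energy comes next, with a barrier in free energy (harmonic, 1 atm) above the reactant at its lowest located minimum at ωB97M-V/def2-TZVP//B3LYP-D3(BJ)/def2-SVP in the gas phase that comes to 49.1 kcal/mol. On the geometry's own footing, going from electronic energy to free energy (harmonic, 1 atm) at B3LYP-D3(BJ)/def2-SVP in the gas phase lowers the barrier, counted from the reactant at its lowest located minimum, by 2.8 kcal/mol. We change the treatment of the low modes and arrive at a barrier in free energy (low modes after Grimme, 1 atm) above the reactant at its lowest located minimum at ωB97M-V/def2-TZVP//B3LYP-D3(BJ)/def2-SVP in the gas phase that comes to 49.1 kcal/mol. Back with the harmonic treatment, we change the standard state and reach a barrier in free energy (harmonic, 1 M) above the reactant at its lowest located minimum at ωB97M-V/def2-TZVP//B3LYP-D3(BJ)/def2-SVP in the gas phase that comes to 49.1 kcal/mol. With both changes in place we stand at a barrier in free energy (low modes after Grimme, 1 M) above the reactant at its lowest located minimum at ωB97M-V/def2-TZVP//B3LYP-D3(BJ)/def2-SVP in the gas phase that comes to 49.1 kcal/mol.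

Now we look at where the step leads. The path ends with a reaction energy in electronic energy between the minima at the two ends of the path at ωB97M-V/def2-TZVP//B3LYP-D3(BJ)/def2-SVP in the gas phase that comes to 31.1 kcal/mol. We also note a reaction energy in electronic energy between the minima at the two ends of the path at B3LYP-D3(BJ)/def2-SVP in the gas phase that comes to 29.0 kcal/mol. Our board then carries a reaction energy in electronic energy between the separate, relaxed molecules of the two sides at ωB97M-V/def2-TZVP//B3LYP-D3(BJ)/def2-SVP in the gas phase that comes to 36.0 kcal/mol. The blind forecast of 23.0 kcal/mol for the reaction energy in electronic energy between the separate, relaxed molecules of the two sides at ωB97M-V/def2-TZVP//B3LYP-D3(BJ)/def2-SVP in the gas phase lies 13.0 kcal/mol under the calculated value.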